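`C[Si](C)(C)[C@:1]12[CH:6]=[CH:9][C@H:4]([O:2][C:10]1=O)[CH:8]=[C:3]2C(F)F>>C[Si](C)(C)[c:1]1[cH:6][cH:9][cH:4][cH:8][c:3]1C(F)F.O=[C:10]=[O:2]`

`C[Si](C)(C)[C@:1]12[CH:6]=[CH:9][C@H:4]([O:2][C:10]1=O)[CH:8]=[C:3]2Br>>C[Si](C)(C)[c:1]1[cH:6][cH:9][cH:4][cH:8][c:3]1Br.O=[C:10]=[O:2]`

The pair shown is made of two reactions of a single class: from left to right as drawn, a retro-Diels-Alder loss of carbon dioxide from the bicyclic adduct of a 2-pyrone and an alkyne each time.

One change separates the two structures: the difluoromethyl member has a difluoromethyl group on C3, and the bromo member has a bromine atom there.

Left-hand side of each: one bridged bicyclic lactone. C1 and C4 are the bridgeheads. C1 carries the trimethylsilyl group and is bonded to the lactone carbon C10, and C4 is bonded to the ring oxygen O2.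

Right-hand side: two molecules, a benzene ring with its trimethylsilyl group and the varied group on neighbouring carbons, plus carbon dioxide made of C10, O2 and the former carbonyl oxygen.

Gone on the right: C1-C10 and C4-O2, the two links between the lactone bridge and the ring carbons. No new bond joins two atoms that were unbonded on the left. O2-C10 rises to a double bond. C6-C9 and C3-C8 are drawn double on the left, with C1-C6, C1-C3, C9-C4 and C4-C8 drawn single. On the right, all of these are bonds of the benzene ring.

Where the group sits: on C3 on both sides. C3 is an end of neither breaking bond. It is next to C1, an end of C1-C10, and two bonds from C4, an end of C4-O2. C3 is itself an end of C1-C3 and C3-C8.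

Either member's reaction energy is a difference between the separate, relaxed molecules of the two sides: right-hand side less left-hand side; what is compared throughout is the electronic reaction energy at B3LYP-D3(BJ)/def2-SVP; a difference of 1.0 kcal/mol or less is too close to call; above that, the lower reaction energy is the more negative or less positive one; reactants and products keep their gas-phase structures, and the solvent model is applied to these in a single-point calculation.

The difluoromethyl member has a reaction energy of -47.5 kcal/mol in the gas phase, the bromo member one of -48.8 kcal/mol; the two differ by 1.3 kcal/mol, with the bromo member the lower.

For the reaction energy in a conductor-like polarizable continuum model of acetonitrile the calculation returns -45.1 kcal/mol for the difluoromethyl member and -46.6 kcal/mol for the bromo member; the difference comes to 1.5 kcal/mol, and the lower value belongs to the bromo member.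

The difference, the bromo member's reaction energy less the difluoromethyl member's, is itself a reaction energy: that of a formal exchange, the bromo member's reaction run forwards and the difluoromethyl member's run backwards.

On going from the gas phase to the conductor-like model of acetonitrile the reaction energy of the difluoromethyl member shifts by +2.4 kcal/mol, the one of the bromo member by +2.2 kcal/mol; the difference between the two changes by 0.2 kcal/mol, from -1.3 kcal/mol to -1.5 kcal/mol.

Within the class (326 counted pairs from 245 reactions), by size, reaction energies shift by 3.1 kcal/mol in the median and differences change by 0.3 kcal/mol; eight in ten differences change by no more than 0.5 kcal/mol; a lower member can be named in the gas phase in 247 pairs: in the conductor-like model of acetonitrile the same member is lower in 234, the other in none, and the call is too close in 13; this pair is part of that count.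

Given a further pair from this class, the difference in the gas phase is kept as the estimate in the conductor-like model of acetonitrile, with 0.5 kcal/mol either way covering eight cases out of ten; in 234 of the 247 ranked pairs the lower member stays the same; one reaction energy alone shifts by 3.1 kcal/mol in the median, at least double the 0.3 kcal/mol of a difference; the 0.5 kcal/mol reflects how the differences scatter, not how accurate the continuum model is.

Held against that rule, this pair's difference changes by 0.2 kcal/mol, within the rule's 0.5 kcal/mol; and the bromo member keeps the lower reaction energy from the gas phase to the conductor-like model of acetonitrile.

How often such an estimate holds was counted on some computed cases of the class; for further cases it may hold less often.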